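Start with what the drawing settles: in `[N-:9]=[N+:2]=[O:4].C[Si](C)(C)[C:3](C)=[CH2:6]>>C[Si](C)(C)[C@@:3]1(C)[O:4][N:2]=[N:9][CH2:6]1`, C3 carries a methyl group and a trimethylsilyl group, while C6 is a bare methylene end. O4 and N9 are the two ends of the nitrogen-nitrogen-oxygen chain, with N2 between them. Two bonds form, O4-C3 and N9-C6, and the product ring holds five atoms.

As drawn, from left to right, this step is a 1,3-dipolar cycloaddition of nitrous oxide to an alkene.

What has to be paid to get there? The forecaster reasoned that nitrous oxide is a sluggish partner. It expected the linear dipole to pay dearly for bending into the cyclic transition state. The forecaster reasoned that the methyl and silyl groups put the alkene's largest orbital coefficient on C6. The forecaster judged that an electrophilic N9 meeting C6 helps somewhat. It reasoned that the silyl group beside the new bond at O4 would take back part of that help. The forecaster concluded that the cost of bending would still decide the barrier.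

And what should come back at the end? The forecaster reasoned that two pi bonds are traded for two new sigma bonds. It expected the weak nitrogen-oxygen single bond in the ring to temper that gain. The lost stabilisation of the dipole and the quaternary carbon in the ring should temper it further. The forecaster concluded that the step would release energy on balance.

How high, then, is the barrier? Any answer needs a convention first: unless something else is named, an energy here is an electronic energy at ωB97M-V/def2-TZVP on geometries from B3LYP-D3(BJ)/def2-SVP in the gas phase and a barrier is counted from the separated molecules. On that count the calculation gives a barrier of 26.2 kcal/mol at ωB97M-V/def2-TZVP//B3LYP-D3(BJ)/def2-SVP in the gas phase, in electronic energy, above the separated molecules. On the climb itself, the blind forecast of 27.0 kcal/mol for the barrier in electronic energy above the separated molecules at ωB97M-V/def2-TZVP//B3LYP-D3(BJ)/def2-SVP in the gas phase proved 0.8 kcal/mol too high, which counts as a hit.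

What if the count starts elsewhere? The two partners also form a complex at the reactant end of the path. The same saddle point then carries a barrier of 29.1 kcal/mol at ωB97M-V/def2-TZVP//B3LYP-D3(BJ)/def2-SVP in the gas phase, in electronic energy, above the complex of the two partners.

How far apart do the two zeros lie at the level of the geometries? Here, counted from the complex of the two partners the barrier in electronic energy at B3LYP-D3(BJ)/def2-SVP in the gas phase is 4.7 kcal/mol higher than counted from the separated molecules. Keep basis-set superposition in mind: with a double-zeta basis, partners that sit close use each other's basis functions, so the complex and the saddle point both come out a few kcal/mol too low relative to the separated molecules.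

What happens when the functional changes and the structures stay? In the calculation, on the geometries optimised at B3LYP-D3(BJ)/def2-SVP, the saddle point's and those of the minima on both sides, the barrier in electronic energy above the separated molecules in the gas phase comes to 19.9 kcal/mol at B3LYP-D3(BJ)/def2-SVP, 23.4 kcal/mol at M06-2X/6-31G(d), 20.6 kcal/mol at PBE0-D3(BJ)/def2-SVP, 25.0 kcal/mol at ωB97X-D/def2-SVP and 26.2 kcal/mol at ωB97M-V/def2-TZVP. The next thing to ask is what each of these does against the geometry's own level. Set against B3LYP-D3(BJ)/def2-SVP, M06-2X/6-31G(d)//B3LYP-D3(BJ)/def2-SVP raises the barrier, counted from the separated molecules, by 3.5 kcal/mol; both barriers are in electronic energy in the gas phase. In the same comparison, set against B3LYP-D3(BJ)/def2-SVP, ωB97X-D/def2-SVP//B3LYP-D3(BJ)/def2-SVP raises the barrier, counted from the separated molecules, by 5.1 kcal/mol; both barriers are in electronic energy in the gas phase. The third comparison runs this way: set against B3LYP-D3(BJ)/def2-SVP, PBE0-D3(BJ)/def2-SVP//B3LYP-D3(BJ)/def2-SVP moves the barrier, counted from the separated molecules, by 0.7 kcal/mol: the two values count as about the same; both barriers are in electronic energy in the gas phase.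

Does a surrounding continuum alter the count? Going from the gas phase to a conductor-like polarizable continuum model of acetonitrile at B3LYP-D3(BJ)/def2-SVP, in electronic energy, moves the barrier, counted from the separated molecules, by 0.1 kcal/mol: the two values count as about the same. Then, going from the gas phase to the SMD (solvation model based on density) continuum model of acetonitrile at B3LYP-D3(BJ)/def2-SVP, in electronic energy, lowers the barrier, counted from the separated molecules, by 1.6 kcal/mol. The remaining two cases are these: going from the gas phase to a conductor-like polarizable continuum model of toluene at B3LYP-D3(BJ)/def2-SVP, in electronic energy, moves the barrier, counted from the separated molecules, by 0.1 kcal/mol: the two values count as about the same. Finally, going from the gas phase to the SMD (solvation model based on density) continuum model of toluene at B3LYP-D3(BJ)/def2-SVP, in electronic energy, moves the barrier, counted from the separated molecules, by 0.9 kcal/mol: the two values count as about the same.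

Where does the step lead? The calculation arrives at a -12.1 kcal/mol reaction energy at ωB97M-V/def2-TZVP//B3LYP-D3(BJ)/def2-SVP in the gas phase, in electronic energy, between the separate, relaxed molecules of the two sides. The blind forecast of -16.0 kcal/mol for the reaction energy in electronic energy between the separate, relaxed molecules of the two sides at ωB97M-V/def2-TZVP//B3LYP-D3(BJ)/def2-SVP in the gas phase proved 3.9 kcal/mol too low. The path itself has a -9.1 kcal/mol reaction energy at ωB97M-V/def2-TZVP//B3LYP-D3(BJ)/def2-SVP in the gas phase, in electronic energy, between the minima at the two ends of the path. The geometry's own level has a -3.6 kcal/mol reaction energy at B3LYP-D3(BJ)/def2-SVP in the gas phase, in electronic energy, between the minima at the two ends of the path.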